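What sits on and next to the reacting atoms of `Fc1cccc([C@H:6]([CH:4]=[CH2:7])[O:9][C:1]#[N:8])c1>>Fc1cccc(/[CH:6]=[CH:4]\[CH2:7][N:8]=[C:1]=[O:9])c1`?

As drawn, from left to right, this step is a [3,3]-sigmatropic rearrangement of an allylic cyanate or thiocyanate to an isocyanate or isothiocyanate.

Which groups does the reactant, `[CH2:7]=[CH:4][C@H:6]([O:9][C:1]#[N:8])c1cccc(F)c1`, carry at those atoms? C6 is a stereocentre with four different partners: one hydrogen, an aryl ring, the vinyl group made of C4 and C7, and the oxygen O9. The aryl ring has a fluorine meta to the ring carbon that carries C6, and that fluorine stands on no reacting atom. C4 bears one hydrogen and C7, the open end of the vinyl group, bears two. O9 carries the cyano group, in which C1 is bonded to O9 and triple-bonded to N8.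

Which bonds form and which break? One bond forms and one breaks. N8-C7 is the new bond, joining the nitrogen of the cyano group to the open end of the vinyl group. O9-C6 is lost, and the oxygen parts from the carbon that bears the aryl ring.

Which bonds change their order as drawn? C1-O9 rises to a double bond, and so does C6-C4. N8-C1 drops from a triple to a double bond, and C4-C7 drops to a single bond.

Which ring do the reacting atoms make? At the saddle point C6, C4, C7, N8, C1 and O9 form a ring of six atoms.

What is new in the product, `[O:9]=[C:1]=[N:8][CH2:7]/[CH:4]=[CH:6]\c1cccc(F)c1`? The stereocentre at C6 is gone. The new alkene between C6 and C4 is cis as drawn, with the aryl ring and C7 on one side, and C7 now bears the isocyanate group.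

Barriers from the reactant at its lowest located minimum, in electronic energy, in the gas phase, on geometries optimised at B3LYP-D3(BJ)/def2-SVP.

12.3 kcal/mol at B3LYP-D3(BJ)/def2-SVP, 10.4 kcal/mol at B3LYP-D3(BJ)/def2-TZVP: this step's barrier moves by -1.9 kcal/mol between the two.

That move has a median of -2.1 kcal/mol in its class (165 steps computed alike) and runs from -2.6 kcal/mol to -0.8 kcal/mol in eight of ten: this step lies inside that span.

Add the class's median to a barrier at B3LYP-D3(BJ)/def2-SVP: in eight of ten or more of these steps the sum lay within 1.3 kcal/mol of the barrier at B3LYP-D3(BJ)/def2-TZVP; on a next step of the class allow for as much.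

Held against this step: the sum, 10.2 kcal/mol, lies 0.2 kcal/mol from the barrier at B3LYP-D3(BJ)/def2-TZVP, 10.4 kcal/mol: inside the allowance.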